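`C[c:7]1[n:1][n:3](-c2cc(F)cc(F)c2)[c:9](=O)[o:8]1>>C[C:7]#[N+:1][N-:3]c1cc(F)cc(F)c1.O=[C:9]=[O:8]`

`COC(=O)C[n:3]1[n:1][c:7](C)[o:8][c:9]1=O>>COC(=O)C[N-:3][N+:1]#[C:7]C.O=[C:9]=[O:8]`

Read from left to right, both reactions drawn here are of one class: each is a loss of carbon dioxide from a 1,3,4-oxadiazol-2(3H)-one to a nitrile imine.

The single change between the two structures is the group on N3. The 3,5-difluorophenyl member has a phenyl ring there, joined to N3 through a ring carbon and bearing fluorine atoms at the two positions meta to that carbon. The (methoxycarbonyl)methyl member has a methylene carbon there, and this carbon bears a methyl ester. Everything else in the two reactants is the same. Each reactant is built on a five-membered ring of two nitrogen atoms, two carbon atoms and one oxygen atom. Around the ring the sequence runs N3, N1, C7, O8, C9 and back to N3; C9 holds an exocyclic carbonyl oxygen and C7 holds a methyl group. In both reactions the same two ring bonds break, C7-O8 and N3-C9, and no new bond forms between atoms that were apart. C7-N1 rises from a double to a triple bond, and C9-O8 rises to a double bond. C9 leaves with both its oxygen atoms as carbon dioxide. The other product is an open chain of C7, N1 and N3, with the methyl group on C7, a formal positive charge on N1 and a formal negative charge on N3. The changed group stays bonded to N3, an atom that loses a bond, and ends on the terminal nitrogen of the nitrile imine.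

For either member a barrier is the height above the reactant at its lowest located minimum; the energies at both levels rest on the geometries optimised at B3LYP-D3(BJ)/def2-SVP; at 1.0 kcal/mol or less a gap counts as too close to call; all barriers here are electronic energies in the gas phase. At B3LYP-D3(BJ)/def2-SVP, the 3,5-difluorophenyl member has a barrier of 53.6 kcal/mol and the (methoxycarbonyl)methyl member one of 53.3 kcal/mol: the two lie 0.3 kcal/mol apart, too close to call. At ωB97M-V/def2-TZVP one finds a barrier of 59.1 kcal/mol for the 3,5-difluorophenyl member and of 57.8 kcal/mol for the (methoxycarbonyl)methyl member; the (methoxycarbonyl)methyl member's is the lower by 1.3 kcal/mol. Set against B3LYP-D3(BJ)/def2-SVP, ωB97M-V/def2-TZVP moves the 3,5-difluorophenyl member's barrier by +5.5 kcal/mol and the (methoxycarbonyl)methyl member's by +4.5 kcal/mol; taken as the (methoxycarbonyl)methyl member's barrier less the 3,5-difluorophenyl member's, the gap is -0.3 kcal/mol at B3LYP-D3(BJ)/def2-SVP and -1.3 kcal/mol at ωB97M-V/def2-TZVP, a move of 1.0 kcal/mol. Taking the counted pairs of the class together, 86 pairs of 41 reactions, the median size of a barrier's move is 5.6 kcal/mol, that of a gap's move 0.1 kcal/mol; 0.8 kcal/mol or less holds for eight of ten gaps; 29 of the pairs have a gap that is called at B3LYP-D3(BJ)/def2-SVP: at ωB97M-V/def2-TZVP the order is kept in 28 of these, turned round in none and too close to call in 1; this pair is one of those counted. For a further pair of this class, the gap at ωB97M-V/def2-TZVP is estimated as the gap at B3LYP-D3(BJ)/def2-SVP, plus or minus 0.8 kcal/mol in eight cases of ten; a barrier by itself moves by 5.6 kcal/mol in the median, at least twice as far as a gap (0.1 kcal/mol); none of these numbers says how accurate either level is. Worked on this pair: a move of 1.0 kcal/mol, beyond the 0.8 kcal/mol that eight of ten keep; and an order that cannot be called at B3LYP-D3(BJ)/def2-SVP is called at ωB97M-V/def2-TZVP: the lower barrier is the (methoxycarbonyl)methyl member's.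

How often such an estimate holds was counted on some computed cases of the class; for further cases it may hold less often.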